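`c1ccc([C:2]([CH:10]=[C:5]=[O:3])=[O:9])cc1.Cl[C:8]#[CH:7]`

Start with the left-hand molecule, at its ketene end. C5 carries O3 and is joined to C10, and C10 is joined to C2, which carries O9 and a phenyl ring. Now look at the partner: C8 carries a chlorine and C7 a hydrogen, with a triple bond between them. Here is the whole step: `c1ccc([C:2]([CH:10]=[C:5]=[O:3])=[O:9])cc1.Cl[C:8]#[CH:7]>>Cl[c:8]1[o:9][c:2](-c2ccccc2)[cH:10][c:5](=[O:3])[cH:7]1`. Which bonds are new? You can read them off as O9-C8 and C5-C7. The product holds a six-membered ring, with the chlorine and the phenyl group on the two carbons beside the ring oxygen.

The step drawn here, read from left to right, is a [4+2] cycloaddition of an alpha-oxoketene with an alkyne to a 4H-pyran-4-one.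

How high would you put the barrier from the structures alone? The forecaster reasoned that C5 would be strongly electrophilic and O9 nucleophilic. It reasoned that the alkyne would be a mediocre partner with a weakly polarised pi system. The chlorine on C8 should only modestly raise the electron density at C7. Distorting the linear alkyne and the linear ketene should cost something. The forecaster concluded that the alkyne would bring no strong activation.

And the reaction energy? The forecaster expected two pi bonds to be traded for two new bonds. The product should gain delocalization over its ring and the phenyl group. A strong carbonyl should replace the ketene cumulene. The ketene should lose some conjugative stabilization on the way. One would expect the step to run downhill.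

Now to the calculation. Unless something else is named, an energy here is an electronic energy at ωB97M-V/def2-TZVP on geometries from B3LYP-D3(BJ)/def2-SVP in the gas phase, and a barrier is counted from the separated molecules. For this step the calculation gives a barrier of 22.8 kcal/mol in electronic energy above the separated molecules at ωB97M-V/def2-TZVP//B3LYP-D3(BJ)/def2-SVP in the gas phase. The blind forecast of 25.0 kcal/mol for the barrier in electronic energy above the separated molecules at ωB97M-V/def2-TZVP//B3LYP-D3(BJ)/def2-SVP in the gas phase was 2.2 kcal/mol too high.

What happens as you move through the kinds of energy? Zero-point energy brings you to a barrier of 23.4 kcal/mol in electronic energy with zero-point energy above the separated molecules at ωB97M-V/def2-TZVP//B3LYP-D3(BJ)/def2-SVP in the gas phase. With enthalpy you stand at a barrier of 22.8 kcal/mol in enthalpy above the separated molecules at ωB97M-V/def2-TZVP//B3LYP-D3(BJ)/def2-SVP in the gas phase. Free energy comes next, and the harmonic treatment gives a barrier of 34.5 kcal/mol in free energy (harmonic, 1 atm) above the separated molecules at ωB97M-V/def2-TZVP//B3LYP-D3(BJ)/def2-SVP in the gas phase.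

What about the soft vibrations? The treatment of low modes after Grimme gives each vibration an entropy between that of a harmonic oscillator and that of a free rotor, closer to the rotor the softer the vibration, while zero-point energy and enthalpy stay harmonic. Treated that way, the step shows a barrier of 35.0 kcal/mol in free energy (low modes after Grimme, 1 atm) above the separated molecules at ωB97M-V/def2-TZVP//B3LYP-D3(BJ)/def2-SVP in the gas phase. The standard state comes last, and the harmonic treatment gives a barrier of 32.6 kcal/mol in free energy (harmonic, 1 M) above the separated molecules at ωB97M-V/def2-TZVP//B3LYP-D3(BJ)/def2-SVP in the gas phase. The treatment of low modes gives a barrier of 33.1 kcal/mol in free energy (low modes after Grimme, 1 M) above the separated molecules at ωB97M-V/def2-TZVP//B3LYP-D3(BJ)/def2-SVP in the gas phase.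

Where does the step lead? The calculation reports a reaction energy in electronic energy between the minima at the two ends of the path at B3LYP-D3(BJ)/def2-SVP in the gas phase that comes to -63.7 kcal/mol. The path also has a reaction energy in electronic energy between the minima at the two ends of the path at ωB97M-V/def2-TZVP//B3LYP-D3(BJ)/def2-SVP in the gas phase that comes to -58.8 kcal/mol. The two sides show a reaction energy in electronic energy between the separate, relaxed molecules of the two sides at ωB97M-V/def2-TZVP//B3LYP-D3(BJ)/def2-SVP in the gas phase that comes to -61.9 kcal/mol. The blind forecast of -48.0 kcal/mol for the reaction energy in electronic energy between the separate, relaxed molecules of the two sides at ωB97M-V/def2-TZVP//B3LYP-D3(BJ)/def2-SVP in the gas phase was 13.9 kcal/mol too high.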